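`N#CC[N:6]=[N+:1]=[N-:9].COc1cccc(C[C:5]#[CH:4])c1`

The bonds to be made are N6-C4 and N9-C5, none is marked to break, and the step that asks for them stands on the board: `N#CC[N:6]=[N+:1]=[N-:9].COc1cccc(C[C:5]#[CH:4])c1>>COc1cccc(C[c:5]2[n:9][n:1][n:6](CC#N)[cH:4]2)c1`. As drawn, from left to right, this step is a 1,3-dipolar cycloaddition of an azide to an alkyne.

Let us read the left side slowly, one molecule at a time. In the azide `N#CC[N:6]=[N+:1]=[N-:9]`, the chain of three nitrogens runs N6, N1, N9. N6 carries a methylene group, and that methylene carries the cyano group. In the alkyne `COc1cccc(C[C:5]#[CH:4])c1`, C4 is the terminal carbon, the one that bears a hydrogen. C5 is joined by the triple bond to C4 and, on its other side, to a methylene group. That methylene leads to a benzene ring with a methoxy group meta to it.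

Now the right side, `COc1cccc(C[c:5]2[n:9][n:1][n:6](CC#N)[cH:4]2)c1`. The two molecules have become one, and the new ring as drawn is five-membered, made of three nitrogens and two carbons. In that ring N6 is bonded to C4, N9 is bonded to C5, and N1 stands between N6 and N9. The methylene with its cyano group stays on N6, the hydrogen stays on C4, and the methylene with its benzene ring stays on C5. N1-N9 and C4-C5 are both still there on the right, now as ring bonds.

The drawing stops there. For energies we turn to the calculation, and one convention goes on the board: unless the sentence names something else, read every energy as electronic energy at B3LYP-D3(BJ)/def2-SVP in the gas phase and every barrier as measured from the complex of the two partners. A second convention covers how far a bond has come: charges are IAO charges and bond orders are Wiberg bond orders in the IAO basis.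

Our eyes go to N6 and C4, and to N9 and C5, as we walk along the path: the point at 3% of the stretch of the path in which the bonds change has an electronic energy at B3LYP-D3(BJ)/def2-SVP in the gas phase of 13.3 kcal/mol above the complex of the two partners, with 2.48 Å for N6-C4 (bond order 0.08), 2.51 Å for N9-C5 (0.07).

Where does the transition state lie? 29% of the stretch of the path in which the bonds change lies before the transition state.

And how high does it stand? The step has a barrier that comes to 18.5 kcal/mol above the complex of the two partners, in electronic energy at B3LYP-D3(BJ)/def2-SVP in the gas phase. Beside that number we write a barrier that comes to 22.4 kcal/mol above the complex of the two partners, in electronic energy at ωB97M-V/def2-TZVP//B3LYP-D3(BJ)/def2-SVP in the gas phase.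

How far have the two forming bonds come at that saddle point? The two forming bonds have made 21% of their change in bond order at the transition state, on average: by that measure (under 40% early, over 60% late) it is early; where it lies on the way, in per cent of the stretch, is another measure. Taking the two new bonds by name, at the transition state, N9-C5 and N6-C4 are about equally far along. As for the profile as a whole, the path has a single stage.

We walk on past the top and return to N6, C4, N9 and C5: the point at 74% of the stretch of the path in which the bonds change has an electronic energy at B3LYP-D3(BJ)/def2-SVP in the gas phase of 18.2 kcal/mol below the complex of the two partners, with 1.73 Å for N6-C4 (bond order 0.88), 1.63 Å for N9-C5 (0.96).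

The point at 74% of that stretch is not the path's end: its energy stands 52.2 kcal/mol above the minimum at the product end of the path. The whole step carries a -70.4 kcal/mol reaction energy between the minima at the two ends of the path, in electronic energy at B3LYP-D3(BJ)/def2-SVP in the gas phase.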